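I start with what is drawn. The diene `Cl[C:4]([CH:3]=[CH2:8])=[CH2:9]` carries a chlorine on C4, an inner carbon; its ends C8 and C9 are plain methylene groups. The alkene `CO/[CH:2]=[CH:7]/[N+](=O)[O-]` has a methoxy group on C2 and a nitro group on C7. Two new bonds are needed. C8-C2 forms and C9-C7 forms. C8-C3, C4-C9 and C2-C7 each drop to a single bond, and C3-C4 rises to a double bond. The reacting atoms make a ring of six at the transition state, endo, and the product is `CO[C@@H]1CC=C(Cl)C[C@H]1[N+](=O)[O-]`.

What would one expect from the structures alone? The forecaster reasoned that the nitro group should make the alkene reactive toward a diene, while the methoxy group would push back and offset part of that. It thought the chlorine would do little to the diene's reactivity. The forecaster concluded that the barrier should lie somewhat below that of a plain cycloaddition. For the reaction energy it reasoned that trading two pi bonds for two sigma bonds should release much energy, and that the lost conjugation in the alkene would trim the gain slightly.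

Now I need an energy, and a convention: what follows is electronic energy at ωB97M-V/def2-TZVP on geometries from B3LYP-D3(BJ)/def2-SVP in the gas phase wherever nothing else is named, with each barrier counted from the separated molecules. For the climb to the saddle point the calculation finds a barrier of 24.4 kcal/mol in electronic energy above the separated molecules at ωB97M-V/def2-TZVP//B3LYP-D3(BJ)/def2-SVP in the gas phase. On the height of that climb, the blind forecast of 16.0 kcal/mol for the barrier in electronic energy above the separated molecules at ωB97M-V/def2-TZVP//B3LYP-D3(BJ)/def2-SVP in the gas phase lies 8.4 kcal/mol under the calculated value. The product side comes out with a -45.6 kcal/mol reaction energy in electronic energy between the separate, relaxed molecules of the two sides at ωB97M-V/def2-TZVP//B3LYP-D3(BJ)/def2-SVP in the gas phase. The blind forecast of -36.0 kcal/mol for the reaction energy in electronic energy between the separate, relaxed molecules of the two sides at ωB97M-V/def2-TZVP//B3LYP-D3(BJ)/def2-SVP in the gas phase lies 9.6 kcal/mol over the calculated value.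

I go on through the kinds of energy. Zero-point energy is the vibrational energy that a molecule keeps even in its lowest state. Here going from electronic energy to electronic energy with zero-point energy at B3LYP-D3(BJ)/def2-SVP in the gas phase raises the barrier, counted from the separated molecules, by 1.4 kcal/mol. Next, going from electronic energy to enthalpy at B3LYP-D3(BJ)/def2-SVP in the gas phase moves the barrier, counted from the separated molecules, by 0.6 kcal/mol, which counts as about the same. The free energy step comes after that: going from electronic energy to free energy (harmonic, 1 atm) at B3LYP-D3(BJ)/def2-SVP in the gas phase raises the barrier, counted from the separated molecules, by 15.1 kcal/mol. With the other standard state I get a barrier of 37.6 kcal/mol in free energy (harmonic, 1 M) above the separated molecules at ωB97M-V/def2-TZVP//B3LYP-D3(BJ)/def2-SVP in the gas phase. Treating the low modes differently leaves a barrier of 38.1 kcal/mol in free energy (low modes after Grimme, 1 M) above the separated molecules at ωB97M-V/def2-TZVP//B3LYP-D3(BJ)/def2-SVP in the gas phase.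

Last, the zero of the count. The two partners can form a complex, and from there the computed value is a barrier of 26.0 kcal/mol in electronic energy above the complex of the two partners at ωB97M-V/def2-TZVP//B3LYP-D3(BJ)/def2-SVP in the gas phase.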